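Both paths share one starting ring, `C[C@@H:3]1[C:6](=O)[CH:5]=[C:8]1c1cccc(C#N)c1`, and I read it the way I read any small ring at the start of a project. Four carbons make up the ring, and one of them is a ketone carbon. C6 is that ketone carbon. C3, next to it, carries the methyl group and one hydrogen. C5, on the other side of C6, carries one hydrogen, and C8 carries the benzene ring with the cyano group in the meta position. C5 and C8 share the ring double bond.

Both paths do the same thing to this ring, written out for the E-alkene case as `C[C@@H:3]1[C:6](=O)[CH:5]=[C:8]1c1cccc(C#N)c1>>C/[CH:3]=[C:8](/c1cccc(C#N)c1)[CH:5]=[C:6]=O`. One bond breaks, and that bond is C6-C3, between the ketone carbon and the carbon with the methyl group. Nothing new is joined: the ring opens to a chain. In the same step, C5-C8 drops to a single bond, C8-C3 rises to a double bond, and C6-C5 rises to a double bond as well. C6 ends up as the central carbon of a ketene, still holding its oxygen.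

The fork lies at the new C8-C3 double bond. C3 holds the methyl group, while C8 holds the aryl ring and the ketene arm, and these can be arranged in two ways. The E-alkene path ends in `C/[CH:3]=[C:8](\[CH:5]=[C:6]=O)c1cccc(C#N)c1`, and the Z-alkene path ends in `C/[CH:3]=[C:8](/[CH:5]=[C:6]=O)c1cccc(C#N)c1`. The bonds that change are the same on both paths, and each path goes by the name of its alkene. That leaves three things to ask. How high is the barrier on each path? What is happening around C6-C3 at each transition state? Do the two products differ in energy?

One note on terms comes before the structures: charges are IAO charges and bond orders are Wiberg bond orders in the IAO basis, at B3LYP-D3(BJ)/def2-SVP. On the way from ring to open chain, the transition state is central in both paths.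

Now for the heights. Unless something else is named, an energy here is an electronic energy at ωB97M-V/def2-TZVP on geometries from B3LYP-D3(BJ)/def2-SVP in the gas phase, and a barrier is counted from the reactant at its lowest located minimum. For these two ring openings, going from the E-alkene path to the Z-alkene path lowers the barrier in electronic energy above the reactant at its lowest located minimum at ωB97M-V/def2-TZVP//B3LYP-D3(BJ)/def2-SVP in the gas phase by 3.4 kcal/mol, from 31.1 kcal/mol to 27.7 kcal/mol. Read as a choice between two alkene geometries, the Z-alkene path is favoured over the E-alkene path, of the paths computed.

Next I want to look at the ring bond that is breaking. What does C6-C3 look like at each saddle point, and what charge do its two carbons carry there? The two paths are about the same in the C6-C3 distance, the charge on C6 and the charge on C3, all at the transition state.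

The other place to look is the open-chain end of each path, with the ketene and its alkene in place. How do the two products stand against the ring they came from? In the calculation, the reaction energy in electronic energy between the reactant and the product, each at its lowest located minimum at ωB97M-V/def2-TZVP//B3LYP-D3(BJ)/def2-SVP in the gas phase on the E-alkene path, 0.7 kcal/mol, and that on the Z-alkene path, 0.9 kcal/mol, are about the same.

Last comes the pair of barriers at the level used for the geometries: the barrier in electronic energy above the reactant at its lowest located minimum at B3LYP-D3(BJ)/def2-SVP in the gas phase on the Z-alkene path, 24.8 kcal/mol, is lower than that on the E-alkene path, 28.2 kcal/mol.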